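Start with what the forecaster could see, and what stayed hidden. Visible were the two drawn structures, the list of bonds that change, and the method to be used. Hidden was every number. So put yourself in that seat and look at `C[C:3]1=[C:9](N)O[CH:7]=[N:1]C1`. You have a six-membered ring. C3 and C9 share a double bond, C3 carries a methyl group, and C9 carries an amino group and the ring oxygen. On the other side of the oxygen comes C7, doubly bonded to N1, and a methylene carbon joins N1 to C3.

What has to happen to reach `C[C:3]12C[N:1]1[CH:7]1O[C:9]12N`? C9-C7 forms across the ring oxygen, and C3-N1 forms across the methylene carbon. C9-C3 drops to a single bond, and C7-N1 drops to a single bond. The four reacting atoms make a ring of four atoms.

Now the reasoning from the structures alone. The forecaster reasoned that two double bonds adding to each other across a ring is a thermally disfavoured pairing. It reasoned that the amino group and the oxygen would push electron density onto C3, and that C7 would be the poor end of the other double bond. The forecaster concluded that the natural polar pairing would join C3 to C7, so it expected no help from charge transfer for the bonds that are made here. One would therefore expect a very high barrier. The forecaster thought the small fused cage should lie well above the reactant, so it expected a late transition state with both new bonds substantially made. On the lengths, the forecaster expected the bond to nitrogen to be the shorter of the two, and it expected the carbon-carbon bond between the two heteroatom-bearing carbons to be a little longer.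

Now turn to the calculation, beginning with geometry. How long is the carbon-carbon contact at the saddle point? The calculation gives C9-C7 measuring 1.70 Å at the transition state, and the forecast of 2.05 Å for C9-C7 was 0.35 Å too long. And the contact to nitrogen? There the calculation gives C3-N1 measuring 2.03 Å, and the forecast of 1.95 Å for C3-N1 was 0.08 Å too short, which counts as a hit.

How far have the bonds come? You need a convention here: bond orders are Wiberg bond orders in the IAO basis and charges are IAO charges, at B3LYP-D3(BJ)/def2-SVP. By that count, the calculation finds that C9-C7 stands at 60% of its change in bond order at the transition state, and that C3-N1 stands at 48% of its change in bond order. As the calculation has it, the two forming bonds have made 54% of their change in bond order on average. On the position of the saddle point along the path: the blind forecast that the transition state would be late does not hold: this is a central transition state.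

That leaves the height. One more convention before any energy is named: unless something else is named, an energy here is an electronic energy at ωB97M-V/def2-TZVP on geometries from B3LYP-D3(BJ)/def2-SVP in the gas phase, and a barrier is counted from the minimum at the reactant end of the path. For the end point, the calculation gives a reaction energy in electronic energy between the minima at the two ends of the path at ωB97M-V/def2-TZVP//B3LYP-D3(BJ)/def2-SVP in the gas phase that comes to 53.3 kcal/mol. How high is the saddle point? The calculation gives a barrier of 91.8 kcal/mol in electronic energy above the minimum at the reactant end of the path at ωB97M-V/def2-TZVP//B3LYP-D3(BJ)/def2-SVP in the gas phase. On the barrier: the blind forecast of 75.0 kcal/mol for the barrier in electronic energy above the minimum at the reactant end of the path at ωB97M-V/def2-TZVP//B3LYP-D3(BJ)/def2-SVP in the gas phase was 16.8 kcal/mol too low.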